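`C1C2C[N:5](CC=2C[C@H](OC(=O)C)[C@H]1OC(=O)C)C.C[CH2:9][Br:6]`

How high is the barrier when the ring nitrogen N5 of the substrate meets carbon C9 of the bromoethane? The step as drawn is `C1C2C[N:5](CC=2C[C@H](OC(=O)C)[C@H]1OC(=O)C)C.C[CH2:9][Br:6]>>O=C(C)O[C@H]1CC2C[N+:5](C)([CH2:9]C)CC=2C[C@@H]1OC(=O)C.[Br-:6]`. The change drawn is a displacement of halide from an alkyl halide by a tertiary amine. The substrate holds a six-membered carbocycle fused through its carbon-carbon double bond to a five-membered ring, and that five-membered ring contains N5. N5 carries a methyl group and two ring methylene groups, each attached to one carbon of the double bond. Two acetoxy groups stand on neighbouring carbons of the six-membered ring. In the bromoethane, C9 bears two hydrogens, a methyl group and Br6. One bond forms, N5-C9, and one breaks, C9-Br6. In the product, N5 carries four carbon substituents and a formal positive charge, and bromide stands as a separate ion. For the bonds, charges and Wiberg bond orders were taken from GFN2-xTB. What do N5-C9 and C9-Br6 look like at the transition state, and how far has each changed? The bromoethane has C9-Br6 measuring 1.96 Å at the start of the path, and the product has N5-C9 measuring 1.52 Å in the path's last minimum. The optimised transition state shows lengths of 1.96 Å for N5-C9 and 2.55 Å for C9-Br6 at the saddle point. The same structure has N5-C9 with a bond order of 0.37 and C9-Br6 with a bond order of 0.51. Which partner gives electrons? In the calculation, the substrate has given up charge at the transition state, and the bromoethane has taken up charge at the transition state. Now the energy. Behind the geometries and energies stands OrbMol v2, which is a neural network potential. For the height, the scale is gas-phase electronic energy, from the separated molecules, unless noted. For this step the calculation gives a 23.4 kcal/mol barrier. The path began from one starting conformer. The potential aims to copy ωB97M-V in def2-TZVPD.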